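`O=c1o[c:9](C(F)(F)F)[cH:10][cH:8][cH:2]1.CS[C:1]#[CH:5]>>CS[C:1]1=[CH:5][C@@:9]2(C(F)(F)F)OC(=O)[C@@H:2]1[CH:8]=[CH:10]2`

`CO[c:9]1[cH:10][cH:8][cH:2]c(=O)[o:3]1.CS[C:1]#[CH:5]>>CO[C@:9]12[CH:10]=[CH:8][C@H:2](C(=O)[O:3]1)[C:1](SC)=[CH:5]2`

The two reactions drawn here belong to one class: read from left to right, each is a Diels-Alder reaction of a 2-pyrone with an alkyne.

The two structures differ in a single group: the trifluoromethyl member has a trifluoromethyl group on C9 of the pyrone ring, and the methoxy member has a methoxy group on that atom. Everything else in the drawings is common to the two members. Each pyrone is a six-membered ring of one oxygen and five carbons. The ring oxygen is bonded to the carbonyl carbon on one side and to C9 on the other, and C2, C8 and C10, each bearing one hydrogen, run from the carbonyl carbon round to C9. The partner in both members is one terminal alkyne: C1 bears a methylthio group and C5 bears one hydrogen. Two new bonds form, C2-C1 and C9-C5, and no bond is drawn as breaking. Within the ring, C8-C10 rises to a double bond, and C2-C8 and C10-C9 each drop to a single bond. C1-C5 changes from a triple bond to a double bond. The varied group stands directly on C9, one end of the new C9-C5 bond. Each product is a bridged bicyclic lactone with C2 and C9 as its bridgeheads, joined by three two-atom bridges: C8-C10, C1-C5, and the ring oxygen with the carbonyl carbon.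

Which barrier is the lower is said only for gaps over 1.0 kcal/mol; both kinds of energy are asked on one set of geometries, optimised at B3LYP-D3(BJ)/def2-SVP, with the harmonic frequencies from there; all barriers here come from one level, B3LYP-D3(BJ)/def2-SVP, in the gas phase; the zero of both barriers is the separated molecules; zero-point-corrected means that the zero-point energy of the harmonic vibrations is added to the electronic energy.

In electronic energy the calculation gives 14.4 kcal/mol for the trifluoromethyl member and 18.1 kcal/mol for the methoxy member; between the two lies a gap of 3.7 kcal/mol, the trifluoromethyl member being the lower.

The barriers in the zero-point-corrected energy are 14.7 kcal/mol for the trifluoromethyl member and 18.6 kcal/mol for the methoxy member; the trifluoromethyl member's is the lower by 3.9 kcal/mol.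

From electronic energy to the zero-point-corrected energy the trifluoromethyl member's barrier moves by +0.3 kcal/mol and the methoxy member's by +0.5 kcal/mol; with its sign, as the methoxy member's barrier less the trifluoromethyl member's, the gap reads +3.7 kcal/mol and then +3.9 kcal/mol: a move of 0.2 kcal/mol.

Across 533 counted pairs of 315 reactions in this class, by size, the median move is 0.7 kcal/mol for a barrier and 0.2 kcal/mol for a gap, and eight gaps of ten move by 0.3 kcal/mol or less; where the gap is called in electronic energy, in 344 pairs, the order holds in the zero-point-corrected energy in 336, turns in none and is too close to call in 8; the count holds this pair too.

For a further pair of this class, what the gap is in electronic energy serves as the estimate in the zero-point-corrected energy, and 0.3 kcal/mol is what eight of ten keep within; a single barrier is another matter: its median move, 0.7 kcal/mol, is at least twice the gap's, 0.2 kcal/mol; these numbers are on the change of the kind of energy alone, not on how true the harmonic treatment is.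

With 0.2 kcal/mol, the move of this pair's gap lies within the 0.3 kcal/mol that eight of ten keep; and the order stands: the lower barrier is the trifluoromethyl member's in electronic energy and in the zero-point-corrected energy.

How often such an estimate holds was counted on some computed cases of the class; for further cases it may hold less often.

Outside that comparison, on the same geometries, the more reliable ωB97M-V/def2-TZVP gives electronic barriers of 21.9 kcal/mol for the trifluoromethyl member and 22.0 kcal/mol for the methoxy member. By those values the two barriers are too close to rank. With zero-point energy, by the same corrections as above, they become 22.2 kcal/mol for the trifluoromethyl member and 22.5 kcal/mol for the methoxy member, so there the two barriers are too close to rank.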